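`O=[N+]([O-])[C:2](=[CH2:4])[CH2:7][CH2:3][C:8]([N+](=O)[O-])=[CH2:1]`

A single group separates the two reactions: the nitro member, `C=C(CCC(=C)[N+](=O)[O-])[N+](=O)[O-]`, carries a nitro group wherever the chloro member, `C=C(Cl)CCC(=C)Cl`, carries a chlorine atom. In each molecule one such group stands on C2 and another on C8. The labelled step of the nitro member is `O=[N+]([O-])[C:2](=[CH2:4])[CH2:7][CH2:3][C:8]([N+](=O)[O-])=[CH2:1]>>O=[N+]([O-])[C:2]([CH2:4][CH2:1][C:8]([N+](=O)[O-])=[CH2:3])=[CH2:7]`, and its chloro counterpart is `Cl[C:2](=[CH2:4])[CH2:7][CH2:3][C:8](Cl)=[CH2:1]>>Cl[C:2]([CH2:4][CH2:1][C:8](Cl)=[CH2:3])=[CH2:7]`. Reactant and product are the same molecule as drawn. One bond forms, C4-C1, and one breaks, C7-C3. C2-C7 and C3-C8 each rise to a double bond, while C4-C2 and C8-C1 each drop to a single bond. C2 is bonded to C4 and C7, and C8 is bonded to C1 and C3. Each group therefore stands on a carbon lying between an end of the forming bond and an end of the breaking bond, and on neither bond itself.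

What does exchanging chlorine for nitro at these two positions do to the barrier? And how long are C4-C1 and C7-C3 at the saddle point in each case?

For the energies, energies are given in electronic energy at ωB97M-V/def2-TZVP//B3LYP-D3(BJ)/def2-SVP in the gas phase, unless something else is named, and a barrier is counted from the reactant at its lowest located minimum. In the calculation, going from the chloro member to the nitro member lowers the barrier in electronic energy above the reactant at its lowest located minimum at ωB97M-V/def2-TZVP//B3LYP-D3(BJ)/def2-SVP in the gas phase by 1.7 kcal/mol, from 46.1 kcal/mol to 44.4 kcal/mol.

Now the two transition states. At that of the nitro member the reacting atoms form a boat ring of six atoms, and at that of the chloro member they form a boat ring of six atoms.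

Take the forming bond, which joins the methylene ends C4 and C1. In the optimised structures, C4-C1 at the transition state of the chloro member, 2.14 Å, is longer than that bond at the transition state of the nitro member, 2.08 Å. The breaking bond joins the two methylene carbons of the chain, and for it C7-C3 at the transition state of the chloro member, 2.14 Å, is longer than that bond at the transition state of the nitro member, 2.08 Å. Comparing the two bonds inside each structure, C4-C1 at the transition state of the chloro member, 2.14 Å, and C7-C3, 2.14 Å, are about the same, and C4-C1 at the transition state of the nitro member, 2.08 Å, and C7-C3, 2.08 Å, are about the same.

The next measure is bond order, and the bond orders are of Wiberg's kind, in the IAO basis, at B3LYP-D3(BJ)/def2-SVP. How far have the forming and breaking bonds come at the saddle point? Computed for both members, the mean share of their change in bond order that the two forming and breaking bonds have made at the transition state of the chloro member, 50%, and that at the transition state of the nitro member, 50%, are about the same. On the position along the path, the transition state is central in both members. How evenly do the bonds change? Here the synchronicity at the transition state of the nitro member, 0.97, is larger than that at the transition state of the chloro member, 0.91.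

Where does the step end? For the two sides, the reaction energy in electronic energy between the separate, relaxed molecules of the two sides at ωB97M-V/def2-TZVP//B3LYP-D3(BJ)/def2-SVP in the gas phase for the chloro member, 0.0 kcal/mol, and that for the nitro member, 0.0 kcal/mol, are about the same.

A second pair of barriers closes the comparison: the barrier in electronic energy above the reactant at its lowest located minimum at B3LYP-D3(BJ)/def2-SVP in the gas phase for the nitro member, 38.3 kcal/mol, is lower than that for the chloro member, 40.1 kcal/mol.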